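`Clc1ccc(/[CH:2]=[CH:6]/[CH2:1][B:9](Cl)Cl)cc1`

Question: how high is the barrier of the step below, and which number does "the barrier" stand for?

B9 carries two chlorine atoms and sits on the methylene carbon C1, and C1 is bonded to C6 of the C2-C6 double bond. C2 carries a phenyl ring with a chlorine atom opposite the point of attachment. The step is drawn as `Clc1ccc(/[CH:2]=[CH:6]/[CH2:1][B:9](Cl)Cl)cc1>>Clc1ccc([C@H:2]([B:9](Cl)Cl)[CH:6]=[CH2:1])cc1`. B9-C1 breaks and B9-C2 forms in the same step. C6-C2 drops to a single bond, and C1-C6 rises to a double bond. The step drawn here, read from left to right, is a 1,3-borotropic shift of an allylboron compound.

The forecaster reasoned that the two chlorine atoms on B9 would donate lone-pair density into the empty p orbital and blunt the Lewis acidity of boron. It concluded that the barrier should be noticeably higher than for a boron carrying only carbon groups. The forecaster expected the reactant to lose the conjugation between the ring and the C2-C6 double bond. It reasoned that the new carbon-boron bond would not make up for that loss, so the step should be uphill. It expected the barrier to lie above that reaction energy because the bond to C1 would have to partly break before the new bond to C2 was well formed.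

Unless something else is named, an energy here is an electronic energy at ωB97M-V/def2-TZVP on geometries from B3LYP-D3(BJ)/def2-SVP in the gas phase, and a barrier is counted from the reactant at its lowest located minimum. The calculation gives a barrier of 22.5 kcal/mol in electronic energy above the reactant at its lowest located minimum at ωB97M-V/def2-TZVP//B3LYP-D3(BJ)/def2-SVP in the gas phase. The blind forecast of 19.0 kcal/mol for the barrier in electronic energy above the reactant at its lowest located minimum at ωB97M-V/def2-TZVP//B3LYP-D3(BJ)/def2-SVP in the gas phase lies 3.5 kcal/mol under the calculated value.

The same saddle point can be quoted in other kinds of energy. Next comes a barrier of 22.0 kcal/mol in electronic energy with zero-point energy above the reactant at its lowest located minimum at ωB97M-V/def2-TZVP//B3LYP-D3(BJ)/def2-SVP in the gas phase. The enthalpy entry is a barrier of 21.5 kcal/mol in enthalpy above the reactant at its lowest located minimum at ωB97M-V/def2-TZVP//B3LYP-D3(BJ)/def2-SVP in the gas phase. For the harmonic treatment, the step has a barrier of 24.4 kcal/mol in free energy (harmonic, 1 atm) above the reactant at its lowest located minimum at ωB97M-V/def2-TZVP//B3LYP-D3(BJ)/def2-SVP in the gas phase.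

The treatment of low modes after Grimme places the entropy of each vibration between that of a harmonic oscillator and that of a free rotor, closer to the rotor the softer the vibration, while zero-point energy and enthalpy stay harmonic. Treated that way, the saddle point stands at a barrier of 23.3 kcal/mol in free energy (low modes after Grimme, 1 atm) above the reactant at its lowest located minimum at ωB97M-V/def2-TZVP//B3LYP-D3(BJ)/def2-SVP in the gas phase.

The choice of standard state remains. The harmonic entry becomes a barrier of 24.4 kcal/mol in free energy (harmonic, 1 M) above the reactant at its lowest located minimum at ωB97M-V/def2-TZVP//B3LYP-D3(BJ)/def2-SVP in the gas phase. The entry after Grimme becomes a barrier of 23.3 kcal/mol in free energy (low modes after Grimme, 1 M) above the reactant at its lowest located minimum at ωB97M-V/def2-TZVP//B3LYP-D3(BJ)/def2-SVP in the gas phase.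

That leaves where the step leads. The path ends with a reaction energy in electronic energy between the minima at the two ends of the path at ωB97M-V/def2-TZVP//B3LYP-D3(BJ)/def2-SVP in the gas phase that comes to 4.5 kcal/mol. It also has a reaction energy in electronic energy between the minima at the two ends of the path at B3LYP-D3(BJ)/def2-SVP in the gas phase that comes to 6.2 kcal/mol. The two sides show a reaction energy in electronic energy between the separate, relaxed molecules of the two sides at ωB97M-V/def2-TZVP//B3LYP-D3(BJ)/def2-SVP in the gas phase that comes to 4.5 kcal/mol. The blind forecast of 4.0 kcal/mol for the reaction energy in electronic energy between the separate, relaxed molecules of the two sides at ωB97M-V/def2-TZVP//B3LYP-D3(BJ)/def2-SVP in the gas phase lies 0.5 kcal/mol under the calculated value and counts as a hit.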